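`C/[N:8]=[C:5](\c1ccc(F)cc1)[O:9][c:7]1ccccc1`

C7-O9 is the bond to be broken and C7-N8 the new bond to be made in the reaction as drawn: `C/[N:8]=[C:5](\c1ccc(F)cc1)[O:9][c:7]1ccccc1>>C[N:8]([C:5](c1ccc(F)cc1)=[O:9])[c:7]1ccccc1`. As drawn, from left to right, this step is a Chapman rearrangement. The reactant is an aryl imidate. Its carbon C5 has a double bond to N8, a single bond to O9 and a single bond to a para-fluorophenyl ring. N8 carries a methyl group in addition to C5. O9 joins C5 to C7, a carbon of an unsubstituted phenyl ring. The atoms C7, O9, C5 and N8 therefore form an open chain in the reactant, with O9 and C5 lying between C7 and N8. C7 stands in a six-membered ring, where it is bonded to two further ring carbons, and it has one bond outside that ring, the bond to O9. The reacting centre on the phenyl ring is thus a ring carbon that exchanges O9 for N8. In the step, C7-N8 forms and C7-O9 breaks. O9-C5 rises to a double bond, and C5-N8 drops to a single bond. The product is an isomer of the reactant, a tertiary amide: C5 now bears a carbonyl oxygen, O9, and N8 now bears three carbon groups, namely the methyl group, the carbonyl carbon C5 and the phenyl ring through C7. The fluorine and the methyl group keep their bonds throughout the step.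

Both barriers are electronic energies in the gas phase, counted from the reactant at its lowest located minimum, on geometries from B3LYP-D3(BJ)/def2-SVP. At M06-2X/def2-TZVP this step's barrier is 43.0 kcal/mol, at ωB97M-V/def2-TZVP 40.3 kcal/mol: a move by -2.7 kcal/mol. Of its class 117 steps are computed alike: for them that move has a median of -3.1 kcal/mol, and eight of ten lie between -3.9 kcal/mol and -2.7 kcal/mol: this step lies at the upper edge of that span. Add the class's median to a barrier at M06-2X/def2-TZVP: in eight of ten or more of these steps the sum lay within 0.8 kcal/mol of the barrier at ωB97M-V/def2-TZVP; on a next step of the class allow for as much. This step's own sum, 39.9 kcal/mol, misses its barrier at ωB97M-V/def2-TZVP by 0.4 kcal/mol: within the allowance; with nothing added the two barriers lie 2.7 kcal/mol apart; this step is one of the 117 steps counted.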